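`O=[S:4]1(=O)[CH2:6][C:1](OC(F)(F)F)=[C:8](C(F)(F)F)[CH2:5]1`

Two oxo groups sit on the sulfur S4 of the reactant in `O=[S:4]1(=O)[CH2:6][C:1](OC(F)(F)F)=[C:8](C(F)(F)F)[CH2:5]1>>O=[S:4]=O.FC(F)(F)O[C:1](=[CH2:6])[C:8](C(F)(F)F)=[CH2:5]`, and S4 is flanked by two methylene carbons, C5 and C6, in a five-membered ring. The remaining ring atoms, C1 and C8, are joined by a double bond; C1, bonded to C6, bears a trifluoromethoxy group, and C8, bonded to C5, bears a trifluoromethyl group. The step drawn here, read from left to right, is a cheletropic loss of sulfur dioxide from a 3-sulfolene to a diene. The two sides of the ring differ as drawn: C6 is attached to the carbon with the oxygen-linked substituent and C5 to the carbon with the trifluoromethyl group, so C6-S4 and C5-S4 are inequivalent bonds. These two bonds break, and no bond forms between atoms that are apart in the reactant `O=[S:4]1(=O)[CH2:6][C:1](OC(F)(F)F)=[C:8](C(F)(F)F)[CH2:5]1`. Both broken bonds end at S4, so the ring opens at that one atom, and S4 departs with its two oxygens as `O=S=O`. The carbon fragment is the open-chain diene `[CH2:6]=[C:1](OC(F)(F)F)[C:8](=[CH2:5])C(F)(F)F`. In it, C6-C1 rises to a double bond, C8-C5 rises to a double bond, and C1-C8 drops to a single bond. C5 and C6 are now terminal methylene ends, and the substituted carbons C1 and C8 form the link between the two new double bonds. Both barriers are electronic energies in the gas phase, counted from the reactant at its lowest located minimum, on geometries from B3LYP-D3(BJ)/def2-SVP. From B3LYP-D3(BJ)/def2-SVP to ωB97M-V/def2-TZVP this step's barrier goes from 19.6 kcal/mol to 33.2 kcal/mol: by +13.6 kcal/mol. Of its class 488 steps are computed alike: for them that move has a median of +14.2 kcal/mol, and eight of ten lie between +13.1 kcal/mol and +15.4 kcal/mol: this step lies inside that span. To estimate the barrier at ωB97M-V/def2-TZVP of a next step computed alike, take its barrier at B3LYP-D3(BJ)/def2-SVP, add the median of the class and keep 1.2 kcal/mol as allowance; eight of ten or more of the counted steps lay inside. Taken as it is, this step's barrier at B3LYP-D3(BJ)/def2-SVP misses the one at ωB97M-V/def2-TZVP by 13.6 kcal/mol; with the median added the sum reads 33.8 kcal/mol and misses by 0.6 kcal/mol: within the allowance. This step is itself among the 488 steps counted.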